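`CC(=O)[N-:2]/[N+:9](C)=[N:7]/C(F)F.Br[C:3]#[CH:5]`

Five atoms make up the ring in which the bonds change: N2, N9 and N7 from one partner, C3 and C5 from the other. Here is the reaction as drawn, with those atoms labelled: `CC(=O)[N-:2]/[N+:9](C)=[N:7]/C(F)F.Br[C:3]#[CH:5]>>CC(=O)[N:2]1[N:9](C)[N:7](C(F)F)[C:3](Br)=[CH:5]1`. The step drawn here, read from left to right, is a 1,3-dipolar cycloaddition of an azimine to an alkyne.

Let me read the partners one at a time, the way I read any substrate when I set up a reaction. The chain in `CC(=O)[N-:2]/[N+:9](C)=[N:7]/C(F)F` runs N2, N9, N7. N2 carries the acetyl group and the formal negative charge. N9, in the middle, carries a methyl group and the formal positive charge, and it is double bonded to N7. N7 carries the difluoromethyl group. The other partner, `Br[C:3]#[CH:5]`, is an alkyne with bromine on C3 and hydrogen on C5.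

Now the bookkeeping. Two bonds form: N7-C3 and N2-C5. Each end of the nitrogen chain takes one carbon of the alkyne, and the carbon with the bromine, C3, goes to N7, the nitrogen with the difluoromethyl group. N7-N9 drops to a single bond. C3-C5 is drawn triple on the left and double on the right. What comes out is `CC(=O)[N:2]1[N:9](C)[N:7](C(F)F)[C:3](Br)=[CH:5]1`, a five-membered ring of three nitrogens in a row and two carbons. The drawn product has no formal charges. That is all the drawing tells me, and for the rest I turn to the calculation.

What follows is electronic energy at B3LYP-D3(BJ)/def2-SVP in the gas phase wherever nothing else is named, with each barrier counted from the complex of the two partners. Bond orders are Wiberg bond orders in the IAO basis and charges are IAO charges.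

Look at N7-C3 and N2-C5 on the path: at 26% of the stretch of the path in which the bonds change the electronic energy at B3LYP-D3(BJ)/def2-SVP in the gas phase is 11.9 kcal/mol above the complex of the two partners, with N7-C3 at 2.42 Å (bond order 0.15), N2-C5 at 2.28 Å (0.18).

Where does the transition state lie? The transition state lies at 40% of the stretch of the path in which the bonds change. And how high does it stand? The climb comes out as a barrier in electronic energy above the complex of the two partners at B3LYP-D3(BJ)/def2-SVP in the gas phase that comes to 13.4 kcal/mol. Beside it stands a barrier in electronic energy above the complex of the two partners at ωB97M-V/def2-TZVP//B3LYP-D3(BJ)/def2-SVP in the gas phase that comes to 17.1 kcal/mol. How far have the bond changes come at that point? Judged by how far the bond changes have come at the transition state, 27% on average (under 40% early, over 60% late), the transition state is early; the per cent of the stretch says where it lies on the way, which is another measure. The path runs in one stage.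

Now N7-C3 and N2-C5 once more: at 50% of the stretch of the path in which the bonds change the electronic energy at B3LYP-D3(BJ)/def2-SVP in the gas phase is 12.0 kcal/mol above the complex of the two partners, with N7-C3 at 2.14 Å (bond order 0.39), N2-C5 at 2.01 Å (0.46).

The point at 50% of that stretch is not the path's end: its energy stands 76.2 kcal/mol above the minimum at the product end of the path. The calculation gives a reaction energy of -64.2 kcal/mol in electronic energy between the minima at the two ends of the path at B3LYP-D3(BJ)/def2-SVP in the gas phase.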